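I start with the ring of six reacting atoms at the saddle point of `CC[C:9]1=[CH:1][CH:2]=[CH:3]C1.FC(F)[CH:7]=[O:8]>>CC[C@@:9]12C[C@@H:3]([CH:2]=[CH:1]1)[C@@H:7](C(F)F)[O:8]2`: C3, C2, C1, C9, O8 and C7.

As drawn, from left to right, this step is a hetero-Diels-Alder reaction of a diene with a heterodienophile.

I read the partners first. The five-membered ring carries the ethyl group on C9, and its double bonds are C9-C1 and C3-C2. The other molecule has the difluoromethyl group on C7, and C7 is double-bonded to O8. Now the changes in the drawing. Two bonds form: C3-C7 and C9-O8. C7-O8 drops to a single bond. C3-C2 drops to a single bond. C1-C9 drops to a single bond. C2-C1 rises to a double bond. That settles the connectivity. The transition state is endo, with the difluoromethyl group as the reference.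

Next I fix the geometry. The saddle point and the minima on both sides were optimised at B3LYP-D3(BJ)/def2-SVP. Every other level is a single point on those geometries. So my questions are plain. How high is the barrier at the geometry's own level? What does each single point give? How far does each one stand from the reference?

Before any energy, I settle the convention: unless the sentence names something else, read every energy as electronic energy at B3LYP-D3(BJ)/def2-SVP in the gas phase and every barrier as measured from the separated molecules.

I begin at the reference, where the calculation finds a 5.6 kcal/mol barrier in electronic energy above the separated molecules at B3LYP-D3(BJ)/def2-SVP in the gas phase. The first single point brings an 11.8 kcal/mol barrier in electronic energy above the separated molecules at B3LYP/6-31G(d)//B3LYP-D3(BJ)/def2-SVP in the gas phase. The second single point carries a 4.5 kcal/mol barrier in electronic energy above the separated molecules at B3LYP-D3(BJ)/6-31G(d)//B3LYP-D3(BJ)/def2-SVP in the gas phase.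

Now the product side. How much energy separates the two sides of the step? At the reference, I get a reaction energy of -19.2 kcal/mol in electronic energy between the separate, relaxed molecules of the two sides at B3LYP-D3(BJ)/def2-SVP in the gas phase. I take the single points in the same sequence. The first one yields a reaction energy of -12.3 kcal/mol in electronic energy between the separate, relaxed molecules of the two sides at B3LYP/6-31G(d)//B3LYP-D3(BJ)/def2-SVP in the gas phase. The second one comes with a reaction energy of -19.6 kcal/mol in electronic energy between the separate, relaxed molecules of the two sides at B3LYP-D3(BJ)/6-31G(d)//B3LYP-D3(BJ)/def2-SVP in the gas phase.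

Last, I return to the barrier and take the shifts, one level at a time.

With B3LYP-D3(BJ)/def2-SVP as the reference, B3LYP/6-31G(d)//B3LYP-D3(BJ)/def2-SVP gives a barrier, counted from the separated molecules, that is 6.2 kcal/mol higher, in electronic energy in the gas phase.

With B3LYP-D3(BJ)/def2-SVP as the reference, B3LYP-D3(BJ)/6-31G(d)//B3LYP-D3(BJ)/def2-SVP gives a barrier, counted from the separated molecules, that is 1.1 kcal/mol lower, in electronic energy in the gas phase.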